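`[CH2:3](N[C@H](C(O)=O)CCC)[C:8](=[O:6])[N:1]1[C@@H:5](C[C@H]2CCCC[C@@H:7]21)[C:2](O)=[O:4]`

Start with the neighbours of C8-N1 in `[CH2:3](N[C@H](C(O)=O)CCC)[C:8](=[O:6])[N:1]1[C@@H:5](C[C@H]2CCCC[C@@H:7]21)[C:2](O)=[O:4]`. On the carbon side stand the carbonyl oxygen O6 and the methylene C3, which leads through a secondary amine to a carbon carrying a propyl chain and a carboxylic acid. On the nitrogen side stand C5, which holds a carboxylic acid through C2, and C7, a fusion carbon shared by the five-membered ring around N1 and a six-membered ring. No bond forms or breaks: this is a turn about the carbon-nitrogen bond in a tertiary amide. Hold the ring system still in your mind, and let the carbonyl with O6 and C3 swing about the bond. What does the drawing leave open? Which ring carbon sits beside O6 at each end of the swing, and what happens to N1 on the way? Both energies and geometries were taken from the neural network potential OrbMol v2. Take the ring carbons first. In the form it leaves C7 stands on the side of O6, and in the form it reaches C5 does. And halfway? At the saddle point both groups on N1 lean toward O6, one on each face of the carbonyl plane. You can follow this in torsion angles. At the saddle point the torsion angle O6-C8-N1-C7 comes to 48°; it is about 0° in the form it leaves and about 175° in the form it reaches. The torsion angle O6-C8-N1-C5 reads -73° at the transition state, against about -165° in the form it leaves and about 15° in the form it reaches. How does the bond itself fare? C8-N1 comes to 1.44 Å in the transition structure, against 1.36 Å in the form it leaves and 1.36 Å in the form it reaches. And N1, does it keep its shape or fold? The angle sum at N1 reads about 335° in the transition structure, against 358° in the form it leaves and 357° in the form it reaches. How do the neighbouring bonds on C8 answer? C8-O6 reads 1.20 Å at the transition state, against 1.22 Å in the form it leaves and 1.22 Å in the form it reaches. C8-C3 is 1.53 Å in the form it leaves, 1.51 Å at the transition state and 1.53 Å in the form it reaches. Does the acid on C5 stay put? C5-C2 turns as well on the way. The dihedral angle N1-C5-C2-O4 runs from about -20° through -106° in the transition structure to about 170°. Just one of the two paths over the top was followed. Now a word on the origin of the figures. OrbMol v2 imitates ωB97M-V/def2-TZVPD. Then you can turn to the energies. Counting starts at the first minimum, in gas-phase electronic energy, if nothing else is said. The swing takes a climb of 11.5 kcal/mol in electronic energy to the saddle point, and the thermal reckoning gives a free energy barrier of 11.9 kcal/mol at 298 K and one atmosphere (low modes treated after Grimme). The path began from a single starting conformer. And how do the two ends compare? The end lies at 0.0 kcal/mol in electronic energy against the start, which counts as level. In free energy at 298 K, the end minus the start is 0.5 kcal/mol.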